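In `Clc1ccccc1[C:5]1=[CH:9][CH2:1][CH2:8]1>>Clc1ccccc1[C:5]([CH:9]=[CH2:1])=[CH2:8]`, a chlorophenyl group sits on C5, while C9, C1 and C8 carry hydrogen alone. As drawn, from left to right, this step is an electrocyclic ring opening of a cyclobutene. The reactant is a cyclobutene with one aryl substituent: a four-membered carbocycle that holds one double bond. Its ring runs from C5 through C9, C1 and C8 and back to C5. C5 and C9 are the two alkene carbons. C5 bears no hydrogen, and its three neighbours are C9, C8 and a carbon of the benzene ring; C9 bears one hydrogen. C1 and C8 are saturated methylene carbons with two hydrogens each, C1 bonded to C9 and C8 bonded to C5. The chlorine stands on the benzene ring, on the carbon adjacent to the one bonded to C5, so it is attached to none of the four carbons that change their bonds. The two sides of the arrow hold the same atoms: one molecule on the left, one molecule on the right, and no further partner.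

The bond C1-C8 is the ring bond that shares no atom with the double bond C9-C5, and it breaks. It is the one bond lost, and no bond forms between atoms that are unbonded in the reactant. C1-C9 rises to a double bond. C5-C8 rises to a double bond as well. C9-C5 drops to a single bond. The benzene ring, the chlorine and all the carbon-hydrogen bonds are drawn alike on both sides. The four-membered ring is gone in the product `[CH2:1]=[CH:9][C:5](=[CH2:8])c1ccccc1Cl`; new in it are two terminal methylene groups, C1 on C9 and C8 on C5, and the chlorophenyl group now stands on an inner carbon of an open four-carbon diene.

B3LYP-D3(BJ)/def2-SVP for energies, geometries and harmonic frequencies alike, an ideal gas at 298.15 K and 1 atm; in this class one molecule passes through the saddle point, and barriers count from the reactant at its lowest located minimum. Added here are the changes in zero-point energy and thermal enthalpy and the entropy term, which is minus the temperature times the change in entropy. In electronic energy 36.6 kcal/mol, in free energy 34.8 kcal/mol: this reaction's correction comes to -1.8 kcal/mol. 208 reactions counted for the class: a median correction of -1.8 kcal/mol, four in five between -2.5 kcal/mol and -1.3 kcal/mol; here it lies inside that range. For a further reaction of the class: its electronic barrier less 1.8 kcal/mol, margin 0.7 kcal/mol: enough in at least four of five counted reactions. Here: 34.8 kcal/mol with the median correction, 34.8 kcal/mol by the calculation: 0.0 kcal/mol apart, inside the margin.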